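Notes on this one. The forecaster could see the structures, the bonds that change, the level and the medium; it could see no number of the calculation.

What it looked at, as drawn: `C[C:2](c1ccccc1Cl)=[CH2:3].C[C:1](=[O:9])[O:7][OH:5]>>C[C@:2]1(c2ccccc2Cl)[CH2:3][O:5]1.C[C:1]([OH:9])=[O:7]`. As drawn, from left to right, this step is an epoxidation of an alkene by a peracid (the Prilezhaev reaction). Partner A is `[CH2:3]=[C:2](C)c1ccccc1Cl`, which bears C2 and C3, and partner B is `C[C:1](=[O:9])[O:7][OH:5]`, which bears C1, O5, O7, O9 and H5.

Reading partner A: C2 carries a methyl group and a chlorophenyl ring with the chlorine in the ortho position, and C3 is a methylene end joined to C2 by the double bond. Reading partner B: a methyl group on C1, O9 double-bonded to C1, then the chain from C1 through O7 to O5, with H5 on O5. On the right side, C3-O5 and C2-O5 form, O5-O7 breaks, O5-H5 breaks and H5-O9 forms. C3-C2 drops to a single bond, O7-C1 rises to a double bond and C1-O9 drops to a single bond. One product holds a three-membered ring.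

The forecaster reasoned that the methyl and aryl groups on C2 should make the double bond electron-rich and lower the barrier. It thought the ortho chlorine should blunt that aryl donation a little. The forecaster judged the step moderately easy in electronic terms. It reasoned that two molecules joining in one ordered arrangement should pay an entropic penalty in the free energy barrier from the separated molecules.

The forecaster expected the hydrogen transfer to be a late event. H5 should still sit on O5 at the transition state. O5-H5 should be stretched slightly beyond a normal hydroxyl bond. H5-O9 should stay a shortened contact and should not yet be a half-formed covalent bond. The forecaster concluded that long forming carbon-oxygen bonds and a hydrogen that has moved little should make the transition state early.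

Now the calculation. For the energies, unless something else is named, an energy here is a free energy (low modes after Grimme, 1 atm) at ωB97M-V/def2-TZVP on geometries from B3LYP-D3(BJ)/def2-SVP in the gas phase and a barrier is counted from the separated molecules. The full step carries a reaction energy that comes to -49.9 kcal/mol in free energy (low modes after Grimme, 1 atm) between the separate, relaxed molecules of the two sides at ωB97M-V/def2-TZVP//B3LYP-D3(BJ)/def2-SVP in the gas phase. Split the climb to the saddle point by partner: the 2.6 kcal/mol of electronic energy to distort partner A, the 27.6 kcal/mol of electronic energy to distort partner B and the electronic interaction energy of -19.1 kcal/mol between them add up to the barrier of 11.1 kcal/mol in electronic energy above the separated molecules at B3LYP-D3(BJ)/def2-SVP in the gas phase. Going over to free energy, the step has a 35.1 kcal/mol barrier in free energy (low modes after Grimme, 1 atm) above the separated molecules at ωB97M-V/def2-TZVP//B3LYP-D3(BJ)/def2-SVP in the gas phase. The blind forecast of 26.0 kcal/mol for the barrier in free energy (low modes after Grimme, 1 atm) above the separated molecules at ωB97M-V/def2-TZVP//B3LYP-D3(BJ)/def2-SVP in the gas phase proved 9.1 kcal/mol too low.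

On to the hydrogen. H5 starts on O5, with an O5-H5 distance of 0.99 Å at the reactant end of the path, and the saddle point has an O5-H5 distance of 1.01 Å at the transition state. The forecast of 1.01 Å for O5-H5 proved exactly right, which counts as a hit. Across on O9, the path ends with an H5-O9 distance of 0.99 Å at the product end of the path and passes through an H5-O9 distance of 1.62 Å at the transition state. The forecast of 1.60 Å for H5-O9 proved 0.02 Å too short, which counts as a hit.

The peroxide link runs from an O5-O7 distance of 1.43 Å at the reactant end of the path to an O5-O7 distance of 1.85 Å at the transition state. Around the alkene carbons, C2-O5 at the transition state, 2.13 Å, is longer than C3-O5, 2.04 Å. The closed ring has a C3-O5 distance of 1.43 Å at the product end of the path and a C2-O5 distance of 1.44 Å.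

A convention for what comes next: charges are IAO charges and bond orders are Wiberg bond orders in the IAO basis, at B3LYP-D3(BJ)/def2-SVP. The optimised structure has O7-C1 with a bond order of 1.32 at the transition state and C1-O9 with a bond order of 1.58, along with C3-C2 with a bond order of 1.49. On O5 itself, the bond order of O5-O7 at the transition state, 0.51, is smaller than that of O5-H5, 0.70. Next to that stand O7 with a charge of -0.16 e at the reactant end of the path and O7 with a charge of -0.35 e at the transition state.

How far has each bond come? O5-O7 has made 48% of its change in bond order. On the carbon side, C3-O5 has made 37% of its change in bond order, and C2-O5 has made 28% of its change in bond order. For the hydrogen, O5-H5 has made 11% of its change in bond order, and H5-O9 has made 14% of its change in bond order. Along the path H5-O9 and O5-H5 change together. The several forming and breaking bonds have made 28% of their change in bond order on average at the transition state. The blind forecast that the transition state would be early holds: the transition state is early.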